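`C/[N+:5]([CH2-:3])=[CH:4]/C.C[C:8](C)=[CH:6]C(F)(F)F`

We begin at the board with a ring of five atoms: C3, N5 and C4 from the dipole, C6 and C8 from the alkene. The trifluoromethyl member, drawn with its labels, is `C/[N+:5]([CH2-:3])=[CH:4]/C.C[C:8](C)=[CH:6]C(F)(F)F>>C[N:5]1[CH2:3][C:8](C)(C)[C@@H:6](C(F)(F)F)[C@@H:4]1C`. Let us read it slowly. The dipole `[CH2-:3]/[N+:5](C)=[CH:4]\C` serves all five members unchanged: a methylene end, C3, on N5, which also carries a methyl group, and then C4, which carries a methyl group and a hydrogen. On the alkene side, C8 carries two methyl groups, and C6 carries a hydrogen and the group we vary. Two bonds form, C4-C6 and C3-C8, and none is drawn as breaking. C4-N5 drops to a single bond, and C6-C8 drops to a single bond. What we end up with is a ring of five atoms with one nitrogen in it, `C[C@H]1[C@H](C(F)(F)F)C(C)(C)CN1C`.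

Now let us write the other four alkenes beside that one: `C[C:8](C)=[CH:6][N+](=O)[O-]` for nitro, `C[C:8](C)=[CH:6]OC(F)(F)F` for trifluoromethoxy, `C[C:8](C)=[CH:6]C(F)F` for difluoromethyl and `C[C:8](C)=[CH:6]CC#N` for cyanomethyl. Each change sits in one place, directly on C6, a reacting atom and the carbon that receives the new bond to C4. C8 and the whole dipole stay as they are. How do we sort the groups from the drawings alone? By the atom that joins the group to C6, we get three sets: trifluoromethyl, difluoromethyl and cyanomethyl join through carbon, nitro through nitrogen, trifluoromethoxy through oxygen. Fluorine gives us a second sorting: trifluoromethyl, difluoromethyl and trifluoromethoxy carry it, and trifluoromethoxy has an oxygen between C6 and the fluorinated carbon. Cyanomethyl places a methylene between C6 and the cyano group.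

Two questions now stand on the board. How high is the barrier in each member? And which feature of the transition state changes along with it?

The setting, unless another is named: electronic energy, ωB97M-V/def2-TZVP//B3LYP-D3(BJ)/def2-SVP, the gas phase, with a barrier measured from the separated molecules. We start with the climb itself. In rising order of the barrier in electronic energy above the separated molecules at ωB97M-V/def2-TZVP//B3LYP-D3(BJ)/def2-SVP in the gas phase: the nitro member, -4.6 kcal/mol; the trifluoromethyl member, -0.2 kcal/mol; the difluoromethyl member, 2.1 kcal/mol; the trifluoromethoxy member, 3.9 kcal/mol, and the cyanomethyl member, 4.1 kcal/mol, about the same. Across the members the calculation finds a range of 8.7 kcal/mol between the lowest and the highest value of the barrier in electronic energy above the separated molecules at ωB97M-V/def2-TZVP//B3LYP-D3(BJ)/def2-SVP in the gas phase in the series.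

Now we look inside the transition states, at the two distances that become the new bonds. In the optimised structures, C4-C6 at the transition state of the trifluoromethyl member, 2.54 Å, is longer than C3-C8, 2.46 Å, and C4-C6 at the transition state of the nitro member, 2.71 Å, is longer than C3-C8, 2.41 Å. With oxygen on C6, C3-C8 at the transition state of the trifluoromethoxy member, 2.47 Å, is longer than C4-C6, 2.39 Å. Beside these we write a further pair: C4-C6 at the transition state of the difluoromethyl member, 2.49 Å, and C3-C8, 2.47 Å, are about the same, and C4-C6 at the transition state of the cyanomethyl member, 2.46 Å, and C3-C8, 2.45 Å, are about the same.

Does the C4-C6 distance go with the barrier?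

Among the five members, in every pair that differs in both, the lower barrier in electronic energy above the separated molecules at ωB97M-V/def2-TZVP//B3LYP-D3(BJ)/def2-SVP in the gas phase goes with the longer C4-C6 distance at the transition state; in one further pair the barrier differs though that distance does not.

We turn now to the other new bond. In rising order of the length of C3-C8 at the transition state: the nitro member, 2.41 Å; the cyanomethyl member, 2.45 Å, and the trifluoromethyl member, 2.46 Å, and the difluoromethyl member, 2.47 Å, and the trifluoromethoxy member, 2.47 Å, about the same.

Distances are one measure, and bond orders are another, so we write the scale on the board. Bond orders are Wiberg bond orders in the IAO basis, at B3LYP-D3(BJ)/def2-SVP. With that scale we ask how far each new bond has come at the saddle point. C4-C6 has made 19% of its change in bond order at the transition state of the trifluoromethyl member, and C3-C8 has made 25% of its change in bond order. Beside it we put the group joined through nitrogen: C4-C6 has made 9% of its change in bond order at the transition state of the nitro member, and C3-C8 has made 23% of its change in bond order. For the group joined through oxygen, C4-C6 has made 27% of its change in bond order at the transition state of the trifluoromethoxy member, and C3-C8 has made 27% of its change in bond order. Two carbon-joined groups remain: C4-C6 has made 22% of its change in bond order at the transition state of the difluoromethyl member, and C3-C8 has made 26% of its change in bond order. Then C4-C6 has made 25% of its change in bond order at the transition state of the cyanomethyl member, and C3-C8 has made 27% of its change in bond order. Reading these three members bond against bond, C4-C6 and C3-C8 are about equally far along at the transition state of the trifluoromethoxy member, and at the transition state of the difluoromethyl member, C3-C8 and C4-C6 are about equally far along. The third of them reads likewise: at the transition state of the cyanomethyl member, C3-C8 and C4-C6 are about equally far along. Stepping back to the path as a whole, the transition state is early in all five members.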